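Question: for the allyl aryl ether `C=CCOc1ccccc1C(F)(F)F`, which of the four computed rearrangement paths has which barrier, and what distinguishes their transition states?

Start from the structure as drawn, `FC(F)(F)[c:5]1[c:10]([O:8][CH2:1][CH:12]=[CH2:11])[cH:2][cH:4][cH:9][cH:3]1`. The ether oxygen O8 sits on ring carbon C10 and carries the allyl chain, which runs from the methylene carbon C1 through C12 to the terminal alkene carbon C11. C10 has two ring neighbours. One is C2, which carries a hydrogen. The other is C5, which carries the trifluoromethyl group.

In every path O8-C1 breaks and the allyl chain is handed to a ring neighbour of C10 through its far end, C11. In path 1 and path 2 the bond C2-C11 forms, giving `[CH2:1]=[CH:12][CH2:11][C@@H:2]1[CH:4]=[CH:9]C=[C:5](C(F)(F)F)[C:10]1=[O:8]`. In path 3 and path 4 the bond C5-C11 forms, giving `C=CC[C@@]1(C(F)(F)F)C=CC=CC1=O`, in which the trifluoromethyl group and the allyl group share one carbon. Within each pair the bonds are the same and the shape of the transition state differs: chair in path 1 and path 3, boat in path 2 and path 4.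

From the structures alone, the forecaster reasoned that the ring carbon would act as the nucleophilic end of the cyclic array. It reasoned that the trifluoromethyl group should drain electron density from the carbon that bears it, and that a quaternary centre built there should press the allyl chain against the fluorines. The forecaster therefore expected both transition states at C5 to lie above both at C2. The chair was expected to lie below the boat in each pair, since the boat would impose eclipsing and a flagpole contact. The forecaster judged that the penalty of the substituted carbon would outweigh the difference between chair and boat, so the boat at C2 was expected to stay below the chair at C5.

On conventions, what follows is electronic energy at ωB97M-V/def2-TZVP on geometries from B3LYP-D3(BJ)/def2-SVP in the gas phase wherever nothing else is named, with each barrier counted from the reactant at its lowest located minimum. Concerning the sequence of the four paths, the blind forecast that the barriers would rise in the order path 1, path 2, path 3 and path 4 does not hold: in rising order of the barrier in electronic energy above the reactant at its lowest located minimum at ωB97M-V/def2-TZVP//B3LYP-D3(BJ)/def2-SVP in the gas phase: path 1, 39.2 kcal/mol; path 3, 41.8 kcal/mol; path 2, 43.6 kcal/mol; path 4, 45.8 kcal/mol.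

For the verdict between the two products, path 1 is favoured over path 3, of the paths computed. As to the gap, the barrier in electronic energy above the reactant at its lowest located minimum at ωB97M-V/def2-TZVP//B3LYP-D3(BJ)/def2-SVP in the gas phase of path 1 lies 2.6 kcal/mol below that of path 3. For the two shapes at C2, the barrier in electronic energy above the reactant at its lowest located minimum at ωB97M-V/def2-TZVP//B3LYP-D3(BJ)/def2-SVP in the gas phase of path 2 lies 4.4 kcal/mol above that of path 1. Across all four, the calculation finds a range of 6.6 kcal/mol between the lowest and the highest value of the barrier in electronic energy above the reactant at its lowest located minimum at ωB97M-V/def2-TZVP//B3LYP-D3(BJ)/def2-SVP in the gas phase in the series.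

Now the transition states themselves. On the terms used, by bond order is meant the Wiberg bond order in the IAO basis, by charge the IAO charge, at B3LYP-D3(BJ)/def2-SVP. Regarding position along the path, the transition state is central in all four paths. How far have the two main bonds come in each case? In the chair at C2, O8-C1 has covered 71% of the way to its product bond order at the transition state of path 1, while C2-C11 has covered 39% of the way to its product bond order. In the boat at C2, O8-C1 has covered 77% of the way to its product bond order at the transition state of path 2, and C2-C11 has covered 37% of the way to its product bond order. In the chair at C5, O8-C1 has covered 71% of the way to its product bond order at the transition state of path 3, and C5-C11 has covered 38% of the way to its product bond order. In the boat at C5, O8-C1 has covered 76% of the way to its product bond order at the transition state of path 4, and C5-C11 has covered 35% of the way to its product bond order.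

The ring carbon that receives the allyl group is where the charges of the two chairs can be set side by side. The optimised saddle point has a charge of -0.16 e on C2 at the transition state of path 1, and its counterpart has a charge of -0.09 e on C5 at the transition state of path 3.

Finally the product side: the reaction energies come out in rising order of the reaction energy in electronic energy between the separate, relaxed molecules of the two sides at ωB97M-V/def2-TZVP//B3LYP-D3(BJ)/def2-SVP in the gas phase: path 1, 10.2 kcal/mol, and path 2, 10.2 kcal/mol, and path 3, 10.3 kcal/mol, and path 4, 10.3 kcal/mol, about the same.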